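`C1CC1[C:3]#[N+:4][O-:7].O=C/[CH:2]=[CH:5]/C(F)(F)F`

The bonds to be made are C3-C2 and O7-C5, and the reaction as drawn shows where their atoms start and where they end up: `C1CC1[C:3]#[N+:4][O-:7].O=C/[CH:2]=[CH:5]/C(F)(F)F>>O=C[C@H:2]1[C:3](C2CC2)=[N:4][O:7][C@@H:5]1C(F)(F)F`.

As drawn, from left to right, this step is a 1,3-dipolar cycloaddition of a nitrile oxide to an alkene.

What does the left side hold? One molecule is a chain in which C3 is triple-bonded to N4. N4 carries a formal positive charge, and O7, bonded to N4, carries a formal negative charge. C3 also bears a cyclopropyl group. The other molecule is an aldehyde with a carbon-carbon double bond, C2-C5, next to its carbonyl group. C2 bears the formyl group and one hydrogen, C5 bears the trifluoromethyl group and one hydrogen, and these two groups stand trans across the double bond.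

What is lost from the left side? No bond breaks outright. C2-C5 drops to a single bond, and C3-N4 drops to a double bond.

What stands on the right side? A single molecule with a ring of five atoms, in the order C2, C3, N4, O7, C5. The cyclopropyl group sits on C3, which is doubly bonded to N4. The formal charges on N4 and O7 are absent. C2 carries the formyl group, C5 carries the trifluoromethyl group, and both are drawn as stereocentres.

The two levels differ in how the energy is computed, not in the structures: the geometries are those of B3LYP-D3(BJ)/def2-SVP; a reaction energy is the difference between the separate, relaxed molecules of the two sides; electronic energies in the gas phase are used throughout.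

At B3LYP-D3(BJ)/def2-SVP this step's reaction energy is -41.9 kcal/mol; at B3LYP-D3(BJ)/def2-TZVP it is -36.0 kcal/mol: the reaction energy shifts by +5.9 kcal/mol.

In this class, with 1,539 steps counted, shifts run from +3.3 kcal/mol to +5.6 kcal/mol in eight cases of ten, with a median of +4.4 kcal/mol; this step, one of those counted, lies over that span.

For a further step of this class, add 4.4 kcal/mol to its reaction energy at B3LYP-D3(BJ)/def2-SVP to estimate the one at B3LYP-D3(BJ)/def2-TZVP, give or take 1.2 kcal/mol, that span's farthest reach from its median; the margin is on the shift between the two levels alone, not on how accurate either level is.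

Worked on this step, -41.9 kcal/mol plus 4.4 kcal/mol makes -37.5 kcal/mol; the calculation at B3LYP-D3(BJ)/def2-TZVP has -36.0 kcal/mol; the two values lie 1.5 kcal/mol apart, outside the margin. For steps of this kind the more reliable ωB97M-V/def2-TZVP puts the reaction energy about 12 kcal/mol lower than B3LYP-D3(BJ)/def2-TZVP does, which would make it about -48 kcal/mol for this step.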